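You have two molecules in front of you today. Start with the sulfur end, as you see it in `CC[S@@:8](=O)CC#N`. S8 carries an ethyl group, a doubly bonded oxygen and a methylene group, and that methylene group bears a cyano group. Now the partner, `FC(F)(F)[C:2](=[O:1])[O:6][OH:5]`. C2 carries a trifluoromethyl group, is doubly bonded to O1 and singly bonded to O6; O6 is joined to O5, and O5 carries H5. Notice that O5 is the one oxygen of the peracid with a bond to hydrogen. Written out, the step runs `CC[S@@:8](=O)CC#N.FC(F)(F)[C:2](=[O:1])[O:6][OH:5]>>CC[S:8](=O)(CC#N)=[O:5].FC(F)(F)[C:2]([OH:1])=[O:6]`.

As drawn, from left to right, this step is an oxidation of a sulfoxide to a sulfone by a peracid. The barrier is computed for the neutral sulfoxide and the neutral peracid in the gas phase, so it gives no rate, and this step alone does not show how a sulfoxide compares with its sulfide.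

Compare the two sides of the drawing, atom by atom. On the right S8 holds a second doubly bonded oxygen, and its label is O5, so S8-O5 forms and O5-O6 breaks. H5 has moved from O5 to O1, so O5-H5 breaks and H5-O1 forms. Around C2, the bond C2-O1 drops to a single bond and O6-C2 rises to a double bond. So two bonds form and two break in the same step.

What the drawing leaves open is the path itself, and you will now follow it from the reactant end. Unless something else is named, an energy here is an electronic energy at B3LYP-D3(BJ)/def2-SVP in the gas phase and a barrier is counted from the complex of the two partners. By bond order is meant the Wiberg bond order in the IAO basis.

Keep your eye on S8 and O5, and on O6 next to O5. The point at 24% of the stretch of the path in which the bonds change has an electronic energy at B3LYP-D3(BJ)/def2-SVP in the gas phase of 9.2 kcal/mol above the complex of the two partners, with 2.25 Å for S8-O5 (bond order 0.23), 1.79 Å for H5-O1 (0.09), 1.00 Å for O5-H5 (0.76), 1.67 Å for O5-O6 (0.65).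

Where does the transition state lie? The transition state is reached at 33% of the stretch of the path in which the bonds change. The climb to it comes out as a barrier of 9.7 kcal/mol at B3LYP-D3(BJ)/def2-SVP in the gas phase, in electronic energy, above the complex of the two partners. Beside that stands a barrier of 17.8 kcal/mol at ωB97M-V/def2-TZVP//B3LYP-D3(BJ)/def2-SVP in the gas phase, in electronic energy, above the complex of the two partners.

How far have the bonds come there? At the transition state the four forming and breaking bonds stand, on average, at 21% of their change in bond order; under 40% counts as early and over 60% as late, so it is early; the per cent of the stretch measures something else, the place on the way. Now take the bonds at O5. Which of them is further along at the transition state? O5-O6 is further along than S8-O5 at the transition state, and O5-O6 is further along than O5-H5 at the transition state.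

And do the bonds change together or one after the other? Along the path S8-O5 lags behind O5-O6, and along the path S8-O5 changes before H5-O1. Along the path H5-O1 and O5-H5 change together. The path runs in one stage.

Where on the stretch does each bond pass its midpoint? O5-O6 has made half of its change by 38% of the stretch of the path in which the bonds change, and S8-O5 has made half of its change by 58% of that stretch. At H5, H5-O1 has made half of its change by 89% of that stretch, and O5-H5 has made half of its change by 90% of that stretch.

Now look at H5 and O1, and at O5 beside them. The point at 100% of the stretch of the path in which the bonds change has an electronic energy at B3LYP-D3(BJ)/def2-SVP in the gas phase of 36.1 kcal/mol below the complex of the two partners, with 1.59 Å for S8-O5 (bond order 1.02), 1.10 Å for H5-O1 (0.65), 1.57 Å for O5-H5 (0.19), 2.36 Å for O5-O6 (0.02). From the point at 100% of that stretch the energy has 32.3 kcal/mol yet to fall to the minimum at the product end of the path. The step has a -68.4 kcal/mol reaction energy at B3LYP-D3(BJ)/def2-SVP in the gas phase, in electronic energy, between the minima at the two ends of the path. A basis as small as def2-SVP describes oxidised sulfur poorly. B3LYP-D3(BJ)/def2-SVP puts this step's reaction energy too high: on the same geometries ωB97M-V/def2-TZVP gives -82.0 kcal/mol.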